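`Clc1ccccc1C[S@@H+:3][SiH2-:8]`

Two bonds are at stake, Si8-H3 and S3-H3, in the reaction as drawn: `Clc1ccccc1C[S@@H+:3][SiH2-:8]>>Clc1ccccc1C[S:3][SiH3:8]`. As drawn, from left to right, this step is a shift of a hydrogen from sulfur to silicon in the Lewis adduct of a silylene with a single thiol molecule, the second half of the insertion into the S-H bond, computed in the gas phase.

Which bond forms, and which one breaks? Si8-H3 forms and S3-H3 breaks, and you can follow H3 as it passes from S3 to Si8. What do you see at the two reacting atoms in the reactant? S3 carries three substituents, namely H3, Si8 and a methylene carbon, and it bears a formal positive charge. Si8 bears a formal negative charge and, besides S3, two hydrogens of its own. Now turn to the product. There you count three hydrogens on Si8, H3 among them, while S3 is bonded to two atoms, Si8 and the methylene carbon. Neither of these atoms bears a formal charge in the product. What lies beyond the methylene carbon? It is joined to a six-membered benzene ring, and the neighbouring ring carbon carries the chlorine, in the ortho position.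

A solvent model enters by single points alone, on the geometries optimised in the gas phase; all barriers rest on electronic energies from B3LYP-D3(BJ)/def2-SVP; each barrier stands above the reactant at its lowest located minimum. This step's barrier is 17.3 kcal/mol in the gas phase and 19.2 kcal/mol in a conductor-like polarizable continuum model of toluene, a shift of +1.9 kcal/mol with the change of medium. In the class as counted, 141 steps, eight of ten shifts lie from +1.5 kcal/mol to +2.4 kcal/mol, around a median of +2.0 kcal/mol; this step is one of the counted; it lies within that span. Where a further step of this class comes in, the class's rule gives that step's barrier in the conductor-like model of toluene as the one in the gas phase plus 2.0 kcal/mol, plus or minus 0.5 kcal/mol (so far does the span reach from its median); that margin is on the change of medium alone. With this step's own numbers the rule reads 17.3 kcal/mol plus 2.0 kcal/mol, or 19.3 kcal/mol; computed in the conductor-like model of toluene, the barrier is 19.2 kcal/mol; the gap, 0.1 kcal/mol, lies inside the margin; the barrier in the gas phase, left as it is, lies 1.9 kcal/mol from the value computed in the conductor-like model of toluene.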